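How does this four-membered ring open to an imine, and does the E-imine path or the Z-imine path have the lower barrier?

Let us start with what the two paths share, and take the fork afterwards. Both begin from the same skeleton, drawn as `COC[C@@H:2]1[CH2:6][CH:3]=[N:1]1` on the E-imine path and as `COC[C@H:2]1[CH2:6][CH:3]=[N:1]1` on the Z-imine path. Take a pencil and read the ring atom by atom. N1 is bonded to C2 and doubly bonded to C3, C3 is bonded to C6, and C6, a methylene carbon, is bonded to C2. The ring has four atoms. C2 is the stereocentre and carries the methoxymethyl group, and the two drawings differ in the handedness at C2 alone. They are mirror images, and the hand drawn is arbitrary: either enantiomer can take either path.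

The bond changes are the same on both paths. C6-C2 breaks, and the ring opens into the chain C2, N1, C3, C6. C3-N1 drops to a single bond. C6-C3 rises to a double bond, and N1-C2 rises to a double bond. The reactant is drawn with one double bond, the product with two. C2 and C3 each carry one hydrogen on both sides of the arrow, and C6 carries two. None of the bonds of the methoxymethyl group changes. With labels on the reacting atoms, the E-imine path reads `COC[C@@H:2]1[CH2:6][CH:3]=[N:1]1>>COC/[CH:2]=[N:1]/[CH:3]=[CH2:6]` and the Z-imine path reads `COC[C@H:2]1[CH2:6][CH:3]=[N:1]1>>COC/[CH:2]=[N:1]\[CH:3]=[CH2:6]`.

Where, then, is the fork? It lies at the double bond between N1 and C2 in the product. Each of these two atoms carries one group of the chain: C2 has the methoxymethyl group, and N1 has the ethenyl group made of C3 and C6. In the E-imine, `C=C/N=C/COC`, these two groups stand on opposite sides of that double bond. In the Z-imine, `C=C/N=C\COC`, they stand on the same side. The paths carry identical bond changes and go by these two names.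

Several questions are now open. Where along the reaction does each saddle point stand? Which path has the lower barrier, and by how much? Do the carbons of the breaking bond differ between the two transition states? And how do the two reaction energies compare?

Take the position of the saddle points first, and fix the vocabulary for it: by bond order is meant the Wiberg bond order in the IAO basis, by charge the IAO charge, at B3LYP-D3(BJ)/def2-SVP. Follow each path from the ring toward the open chain, keeping the four labelled bonds in view. The transition state is central in both paths.

Next come the heights, both counted from a common zero. Before any height is named, one convention: the level is ωB97M-V/def2-TZVP//B3LYP-D3(BJ)/def2-SVP in the gas phase and the energies are given in electronic energy, unless something else is named; a barrier is counted from the reactant at its lowest located minimum. Setting the two saddle points side by side, from the Z-imine path to the E-imine path the barrier in electronic energy above the reactant at its lowest located minimum at ωB97M-V/def2-TZVP//B3LYP-D3(BJ)/def2-SVP in the gas phase goes down by 3.0 kcal/mol, from 38.0 kcal/mol to 35.0 kcal/mol. On these barriers, the E-imine path is favoured over the Z-imine path, of the paths computed.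

What sets the two transition states apart? Look at the two carbons of the bond that breaks, C6 and C2. How is the charge placed on them at each saddle point? The two paths are about the same in the charge on C6 and the charge on C2, all at the transition state.

Now the other end of each path, the relaxed imine against its reactant. The reaction energy in electronic energy between the separate, relaxed molecules of the two sides at ωB97M-V/def2-TZVP//B3LYP-D3(BJ)/def2-SVP in the gas phase on the E-imine path, -4.4 kcal/mol, is lower than that on the Z-imine path, -0.8 kcal/mol.

Last, the two barriers once more, at the level of the geometries themselves: the barrier in electronic energy above the reactant at its lowest located minimum at B3LYP-D3(BJ)/def2-SVP in the gas phase on the E-imine path, 33.0 kcal/mol, is lower than that on the Z-imine path, 34.8 kcal/mol.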